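Both reactions start from an open chain, `C[C:6](=[C:4]=O)/[C:1](C)=[CH:5]/N` in the methyl member and `C/[C:1]([C:6](N)=[C:4]=O)=[CH:5]\N` in the amino member. In each, C5 bears an amino group and a hydrogen, C1 bears a methyl group, and C4 is the carbon that is doubly bonded to oxygen on one side and to C6 on the other. The ring closes when the new bond C5-C4 forms, which gives a ring of four carbon atoms, `C[C:6]1=[C:1](C)[C@H:5](N)[C:4]1=O` or `C[C:1]1=[C:6](N)[C:4](=O)[CH:5]1N`. As drawn, C6-C4 drops to a single bond, C6-C1 rises to a double bond, and C1-C5 drops to a single bond. The one change lies on C6, which carries a methyl group in one case and an amino group in the other. C6 takes no part in the new bond itself. It is the direct neighbour of C4, one of the two atoms that are joined.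

The forecaster reasoned that an amino group on C6 would push electron density toward C4 and the oxygen. It mistakenly expected this to stabilise the open reactant, though an amino group in that position is known to destabilise a ketene, and it expected C4 to be a poorer target for the attacking C5. The forecaster thought that this supposed stabilisation would be given up on the way to the ring. A methyl group on C6 was expected to leave C4 electrophilic and the reactant without special stabilisation. The forecaster therefore expected the methyl member to close with the lower barrier, and it guessed a definite gap between the two.

A word on conventions comes before any energy: barriers are counted from the minimum at the reactant end of the path; unless something else is named they are given in electronic energy, in the gas phase, at ωB97M-V/def2-TZVP//B3LYP-D3(BJ)/def2-SVP. As to which member closes over which barrier, the blind forecast that the methyl member would have the lower barrier does not hold: the barrier in electronic energy above the minimum at the reactant end of the path at ωB97M-V/def2-TZVP//B3LYP-D3(BJ)/def2-SVP in the gas phase for the methyl member, 23.9 kcal/mol, is higher than that for the amino member, 20.7 kcal/mol. In the computed profiles, the barrier in electronic energy above the minimum at the reactant end of the path at ωB97M-V/def2-TZVP//B3LYP-D3(BJ)/def2-SVP in the gas phase of the amino member lies 3.2 kcal/mol below that of the methyl member. For the size of the separation, the blind forecast of 3.0 kcal/mol for the gap by which the methyl member would lie below the other, both barriers taken in electronic energy above the minimum at the reactant end of the path at ωB97M-V/def2-TZVP//B3LYP-D3(BJ)/def2-SVP in the gas phase, came out 6.2 kcal/mol too large.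

The two saddle points, each with its reacting atoms in a ring of four, can now be set side by side. For what follows, charges are IAO charges and bond orders are Wiberg bond orders in the IAO basis, at B3LYP-D3(BJ)/def2-SVP. C4 is the atom next to the varied group, and there the charge on C4 at the transition state of the methyl member, 0.33 e, is more positive than that at the transition state of the amino member, 0.28 e. At the other end of the new bond, the charge on C5 at the transition state of the methyl member, -0.09 e, and that at the transition state of the amino member, -0.07 e, are about the same. On the position along the path, the transition state of the methyl member is central, whereas the transition state of the amino member is early. Where the step ends is the remaining point, and here the reaction energy in electronic energy between the minima at the two ends of the path at ωB97M-V/def2-TZVP//B3LYP-D3(BJ)/def2-SVP in the gas phase for the amino member, -9.4 kcal/mol, is lower than that for the methyl member, -2.9 kcal/mol. Which charge at C4 goes with which barrier?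

In this pair the lower barrier in electronic energy above the minimum at the reactant end of the path at ωB97M-V/def2-TZVP//B3LYP-D3(BJ)/def2-SVP in the gas phase goes with the less positive charge on C4 at the transition state.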